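`C[c:2]1[n:3][n:6][cH:9][n:4][n:5]1.C1CC([CH:8]=[CH2:11])C1>>C[C@@:2]12[N:3]=[N:6][C@@H:9]([N:4]=[N:5]1)[CH2:11][C@H:8]2C1CCC1`

`C[c:2]1[n:3][n:6][cH:9][n:4][n:5]1.[CH2:8]=[CH2:11]>>C[C@@:2]12[N:3]=[N:6][C@@H:9]([N:4]=[N:5]1)[CH2:11][CH2:8]2`

As drawn, from left to right, either reaction is a Diels-Alder reaction of an azine with an alkene or allene.

Same in both: the methyl tetrazine, a six-membered ring of four nitrogens and two carbons, with the methyl group on C2 and a hydrogen on C9. C2 and C9 face each other across the ring, with the nitrogens N3 and N6 on one side and N5 and N4 on the other. The partner is an alkene, C8 double-bonded to C11, and C11 is a methylene end in both. Two bonds form, the same two in each reaction: C2-C8 and C9-C11. No bond breaks outright. C8-C11 drops to a single bond, N3-N6 and N5-N4 each rise to a double bond, and C2-N3, C2-N5, N4-C9 and N6-C9 each drop to a single bond.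

The one change is the group on C8. In the cyclobutyl member, C8 carries a cyclobutyl ring, joined through one ring carbon. In the hydrogen member, C8 carries a hydrogen, and the alkene is ethene. Either way, the group sits directly on an atom that gains a bond. Each product is a bicycle with bridgeheads C2 and C9, linked by three two-atom bridges: N3-N6, N5-N4 and C8-C11. The cyclobutyl member's product has its cyclobutyl ring on C8, and the hydrogen member's has a methylene there.

A barrier means, for both members, the height above the separated molecules; one set of geometries, from B3LYP-D3(BJ)/def2-SVP, serves both levels; the kind of energy and the medium stay the same throughout: electronic energy, in the gas phase; a gap is called only where it is larger than 1.0 kcal/mol.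

The cyclobutyl member's barrier stands at 12.4 kcal/mol and the hydrogen member's at 11.2 kcal/mol at M06-2X/def2-TZVP; the hydrogen member's is the lower by 1.2 kcal/mol.

The cyclobutyl member comes to a barrier of 13.1 kcal/mol at ωB97M-V/def2-TZVP, the hydrogen member to one of 12.3 kcal/mol; the gap, 0.8 kcal/mol, is too close to call.

With the change of level the cyclobutyl member's barrier moves by +0.7 kcal/mol and the hydrogen member's by +1.1 kcal/mol; with its sign, as the hydrogen member's barrier less the cyclobutyl member's, the gap reads -1.2 kcal/mol and then -0.8 kcal/mol: a move of 0.4 kcal/mol.

Among 319 counted pairs that 277 reactions of the class form, the sizes of the moves have these medians: 0.4 kcal/mol for a barrier, 0.2 kcal/mol for a gap; for eight of ten gaps the move is 0.5 kcal/mol or less; taken over the 208 pairs whose gap is called at M06-2X/def2-TZVP: the same order at ωB97M-V/def2-TZVP in 192, the other order in none, too close to call in 16; this pair is one of those counted.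

With a further pair of the class in view, the gap at M06-2X/def2-TZVP stands for the gap at ωB97M-V/def2-TZVP, give or take 0.5 kcal/mol in eight cases of ten; against a gap's 0.2 kcal/mol, a barrier's own median move is 0.4 kcal/mol: twice as much or more; these numbers leave aside how near either level comes to the truth.

With 0.4 kcal/mol, the move of this pair's gap lies within the allowance of 0.5 kcal/mol; and the order that is called at M06-2X/def2-TZVP cannot be called at ωB97M-V/def2-TZVP.

How often such an estimate holds was counted on some computed cases of the class; for further cases it may hold less often.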